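`C[c:10]1[n:5][n:1][cH:4][n:8][n:7]1.C[Si](C)(C)C[C:9]#[CH:3]>>C[Si](C)(C)C[C:9]1=[CH:3][C@@H:4]2[N:1]=[N:5][C@@:10]1(C)[N:7]=[N:8]2`

`C[c:10]1[n:5][n:1][cH:4][n:8][n:7]1.[CH:9]#[CH:3]>>C[C@@:10]12[N:5]=[N:1][C@@H:4]([N:8]=[N:7]1)[CH:3]=[CH:9]2`

One class holds both reactions shown: taken from left to right as drawn, either one is a Diels-Alder reaction of an azine with an alkyne.

Both reactions share one partner on the left-hand side: a six-membered azine ring of four nitrogen atoms and two carbon atoms. Its ring atoms in sequence are C10, N5, N1, C4, N8 and N7, with a methyl group on C10 and a hydrogen on C4. The other partner on the left-hand side is an alkyne with the triple bond C9-C3, and C3 carries a hydrogen in each reaction. The right-hand side of each reaction holds one bicyclic molecule, with C4 and C10 as bridgeheads joined by three bridges: N1 and N5, N8 and N7, C3 and C9. Two bonds form, C10-C9 and C4-C3, and no bond is gone. C9-C3 drops to a double bond. N5-N1 and N7-N8 rise to double bonds, while C10-N5, C10-N7, N1-C4 and N8-C4 drop to single bonds. The one changed group sits on C9: the hydrogen member has a hydrogen there, the (trimethylsilyl)methyl member a methylene carbon bearing a trimethylsilyl group. On both sides of each reaction the group stands on C9, an atom whose bonds change, and in the (trimethylsilyl)methyl member the methylene carbon lies between C9 and the silicon atom.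

The level B3LYP-D3(BJ)/def2-SVP and electronic energy are common to the four reaction energies; a difference of 1.0 kcal/mol or less is too close to call; above that, the lower reaction energy is the more negative or less positive one; the four numbers rest on the structures optimised in the gas phase; right-hand side less left-hand side, taken between the separate, relaxed molecules of the two sides: that is either member's reaction energy.

In the gas phase the (trimethylsilyl)methyl member shows a reaction energy of -40.1 kcal/mol, the hydrogen member one of -41.8 kcal/mol, so that the hydrogen member lies 1.7 kcal/mol lower.

In a conductor-like polarizable continuum model of acetonitrile, -36.5 kcal/mol is computed as the reaction energy of the (trimethylsilyl)methyl member, -37.9 kcal/mol as that of the hydrogen member: a difference of 1.4 kcal/mol, and the hydrogen member lies lower.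

The difference, the hydrogen member's reaction energy less the (trimethylsilyl)methyl member's, is what a formal exchange would cost or give: the hydrogen member's reaction forwards together with the (trimethylsilyl)methyl member's backwards.

The shifts from the gas phase to the conductor-like model of acetonitrile are +3.6 kcal/mol (the (trimethylsilyl)methyl member) and +3.9 kcal/mol (the hydrogen member); the difference was -1.7 kcal/mol and becomes -1.4 kcal/mol: a change of 0.3 kcal/mol.

From 84 reactions of this class 100 pairs were formed and counted: the median shift of a reaction energy is 3.2 kcal/mol in size, the median change of a difference 0.4 kcal/mol; eight in ten differences change by 0.7 kcal/mol or less; a lower member is named in the gas phase in 82 pairs; in the conductor-like model of acetonitrile that member stays lower in 74, gives way in none, and the call is too close in 8; this pair is one of the pairs counted for the class.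

For a pair of the class that was not counted, the difference in the gas phase serves as the estimate in the conductor-like model of acetonitrile, to within 0.7 kcal/mol eight times out of ten; of the 82 ranked pairs the ranking survives in 74; one reaction energy alone shifts by 3.2 kcal/mol in the median, at least double the 0.4 kcal/mol of a difference; the 0.7 kcal/mol reflects how the differences scatter, not how accurate the continuum model is.

Carried over unchanged, this pair's difference would be off by 0.3 kcal/mol, within the 0.7 kcal/mol allowed; in the gas phase as in the conductor-like model of acetonitrile, the lower reaction energy belongs to the hydrogen member.

How often such an estimate holds was counted on some computed cases of the class; for further cases it may hold less often.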